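Take `[CH2:4]=[CH:9][CH:7]=[CH2:3]`, replace one hydrogen on the end carbon C3 with an acetyl group, and you have `C=C/C=C/C(C)=O`. The partner stays the same in both reactions, `CN=O`, and the hydrogen member runs as `[CH2:4]=[CH:9][CH:7]=[CH2:3].C[N:2]=[O:8]>>C[N:2]1[CH2:4][CH:9]=[CH:7][CH2:3][O:8]1`. Reading the drawing as I would any ring-forming step, the two ends of the diene pick up the two atoms of the nitrogen-oxygen double bond. C4-N2 forms, C3-O8 forms, and a ring of six atoms closes. Inside that ring C9-C7 rises to a double bond, while C4-C9, C7-C3 and N2-O8 each drop to a single bond. The acetyl group sits directly on C3, an atom that gains a bond.

That leaves three plain questions for anyone planning this reaction. How high is the barrier with the group in place? Which new bond has come further at the transition state? What happens on the substituted carbon itself?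

What follows is electronic energy at ωB97M-V/def2-TZVP on geometries from B3LYP-D3(BJ)/def2-SVP in the gas phase wherever nothing else is named, with each barrier counted from the separated molecules. On the barrier, from the hydrogen member to the acetyl member the barrier in electronic energy above the separated molecules at ωB97M-V/def2-TZVP//B3LYP-D3(BJ)/def2-SVP in the gas phase goes down by 2.0 kcal/mol, from 13.8 kcal/mol to 11.8 kcal/mol.

Now the transition states. Charges are IAO charges and bond orders are Wiberg bond orders in the IAO basis, at B3LYP-D3(BJ)/def2-SVP. The group stands on C3, and the first bond to ask about is the carbon-oxygen bond that C3 makes, set against the carbon-nitrogen bond at the other end of the diene. At the transition state of the hydrogen member, C4-N2 is further along than C3-O8, and C4-N2 is further along than C3-O8 at the transition state of the acetyl member. On the position along the path, the transition state is early in both members. The two members are about the same in the mean share of their change in bond order that the two forming bonds have made, the charge on C4, the charge on N2, the charge on O8 and the synchronicity, all at the transition state.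

That brings us to the carbon that carries the change: the charge on C3 at the transition state of the acetyl member, -0.19 e, is more positive than that at the transition state of the hydrogen member, -0.27 e.

Where does each reaction end up once the ring is closed? The hydrogen member finishes with a reaction energy of -35.2 kcal/mol in electronic energy between the separate, relaxed molecules of the two sides at ωB97M-V/def2-TZVP//B3LYP-D3(BJ)/def2-SVP in the gas phase for the hydrogen member. The acetyl member finishes with a reaction energy of -34.2 kcal/mol in electronic energy between the separate, relaxed molecules of the two sides at ωB97M-V/def2-TZVP//B3LYP-D3(BJ)/def2-SVP in the gas phase for the acetyl member.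

A second pair of barriers closes the comparison: the barrier in electronic energy above the separated molecules at B3LYP-D3(BJ)/def2-SVP in the gas phase for the hydrogen member, 4.5 kcal/mol, is higher than that for the acetyl member, 2.4 kcal/mol.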